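`C(#N)[CH2:3][C:2]([N:1]1[CH2:5]C2([C@H]([CH2:4]1)N(c1c3c(ncn1)[nH]cc3)C)CCC2)=[O:6]`

Beside the bond C2-N1 stand four groups: on the carbonyl carbon C2, the oxygen O6 and the methylene C3, which ends in a nitrile; on the ring nitrogen N1, the methylene carbons C4 and C5. The whole molecule is `C(#N)[CH2:3][C:2]([N:1]1[CH2:5]C2([C@H]([CH2:4]1)N(c1c3c(ncn1)[nH]cc3)C)CCC2)=[O:6]`. The step is a turn about the carbon-nitrogen bond of a tertiary amide. The ring around N1 has five members, and the acyl group stands outside it as a single unit. C5 leads to a spiro carbon shared with a four-membered ring. C4 leads to a ring methine carrying a methylamino nitrogen, itself attached to a fused pyrrole and pyrimidine system. The drawing gives the two flanks of N1 different neighbours. Both geometries and energies are those of OrbMol v2, a neural network potential.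

The drawing leaves several matters open. Which flank lies on the side of the oxygen at each end of the motion? How far does C2-N1 stretch at the top of the turn? Does N1 keep its three bonds in one plane there? Do C2-O6 and C2-C3 respond to the turn? What does the passage cost, and do the two end forms differ in energy?

The three points are taken in order, the torsions first, then the axis, then the carbonyl group and its arm. The side of O6 is held by C4 before the turn and by C5 after the turn. The dihedral angle O6-C2-N1-C4 passes from about 0° before the turn to 59° at the saddle and to about 180° after the turn. Before the turn the torsion O6-C2-N1-C5 is about -175°, at the saddle point -57°, after the turn about 0°. At the transition state C4 and C5 straddle the carbonyl plane and lean toward O6. C2-N1 comes to 1.43 Å at the transition state, against 1.35 Å before the turn and 1.35 Å after the turn. Before the turn the total of the bond angles around N1 is 360°, at the saddle point about 330°, after the turn 360°. Before the turn C2-O6 is 1.21 Å, at the transition state 1.20 Å, after the turn 1.21 Å. At the saddle point C2-C3 comes to 1.52 Å; it is 1.53 Å before the turn and 1.53 Å after the turn. The potential approximates ωB97M-V with def2-TZVPD. The energies that follow belong to the same three structures. Gas-phase electronic energy is meant, counted from the starting form. The turn passes through a saddle point 15.5 kcal/mol above the start. The barrier comes from a single starting conformer. The end minus the start is 0.3 kcal/mol, too little to call one the lower. Just one of the two ways over the top was computed.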